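Two bonds have to break in `O=[S@:3]1[CH2:7][C:9](c2ccc(F)cc2)=[CH:5][CH2:6][O:2]1>>O=[S:3]=[O:2].Fc1ccc([C:9](=[CH2:7])[CH:5]=[CH2:6])cc1`: C7-S3 and C6-O2. The step drawn here, read from left to right, is a retro-hetero-Diels-Alder loss of sulfur dioxide from a sultine to a diene. The starting material is a ring of six atoms, read round from sulfur as S3, C7, C9, C5, C6 and O2. S3 carries a further oxygen outside the ring, drawn with a double bond, and S3 is drawn as a stereocentre. O2 is the ring oxygen, joined to S3 on one side and to C6 on the other. C7 and C6 are both methylene groups: C7 links S3 to C9, and C6 links C5 to O2. C9-C5 is the double bond of the ring. C9 bears a para-fluorophenyl group and no hydrogen, and C5 bears one hydrogen. The product side has two molecules. One is sulfur dioxide, made up of S3, O2 and the outer oxygen, and here O2-S3 rises to a double bond. The other is the open-chain diene, with the four carbons C7, C9, C5 and C6 in a row. In it, C7-C9 rises to a double bond, C5-C6 rises to a double bond, and C9-C5 drops to a single bond. No pair of atoms that was apart in the ring ends up bonded.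

A reaction energy is the difference between the separate, relaxed molecules of the two sides; all energies are electronic energies in the gas phase; both levels are run on one set of geometries, from B3LYP-D3(BJ)/def2-SVP. For this step the calculation gives a reaction energy of 12.4 kcal/mol at M06-2X/def2-TZVP and of 9.8 kcal/mol at ωB97M-V/def2-TZVP; the shift is -2.6 kcal/mol. Over 326 counted steps of this class, shifts run from -2.5 kcal/mol to -1.1 kcal/mol in eight cases of ten, with a median of -2.0 kcal/mol; this step, one of those counted, lies under that span. On a further step of the class, take 2.0 kcal/mol off its reaction energy at M06-2X/def2-TZVP to estimate the one at ωB97M-V/def2-TZVP, allowing 0.9 kcal/mol (how far that span reaches from its median); the margin is on the shift between the two levels alone, not on how accurate either level is. Applied to this step, the rule turns 12.4 kcal/mol into 10.4 kcal/mol (less 2.0 kcal/mol); the calculation at ωB97M-V/def2-TZVP has 9.8 kcal/mol; the two values lie 0.6 kcal/mol apart, inside the margin; since the margin is the span's longer side, a step beyond the end nearer the median can still lie inside it.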